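What happens to the bonds in `CO[C:1]1=[CH:7][C:3](=O)[C@@H:9]1OC(C)=O>>CO/[C:1]([CH:7]=[C:3]=O)=[CH:9]/OC(C)=O`, and how high is the barrier?

Start with the bonds: C3-C9 breaks, C3-C7 rises to a double bond, C1-C9 rises to a double bond, and C7-C1 drops to a single bond. That is the entire list. No new bond joins two atoms that were apart, and no hydrogen moves, so the reactant and the product are isomers.

Now read the left side atom by atom. The reactant `CO[C:1]1=[CH:7][C:3](=O)[C@@H:9]1OC(C)=O` holds a ring of four carbons: C1, C7, C3 and C9, in that order around the ring. C1 carries the methoxy group and is doubly bonded to C7, which carries one hydrogen. C3 is the carbonyl carbon, with its oxygen outside the ring, and it is singly bonded to C7 and to C9. C9 carries one hydrogen and the acetate oxygen, and it is the stereocentre of the molecule.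

Cut C3-C9 and the ring is gone: an open chain of the same four carbons remains, running C9, C1, C7, C3. Now go along that chain in the product `CO/[C:1]([CH:7]=[C:3]=O)=[CH:9]/OC(C)=O`. C3 is doubly bonded both to its oxygen and to C7. That end of the chain is a ketene. C7 keeps its one hydrogen and is now singly bonded to C1. C1 keeps the methoxy group and is doubly bonded to C9. C9 keeps its hydrogen and the acetate oxygen, and it is now an alkene carbon with no stereocentre left. As drawn, the methoxy group and the acetate oxygen stand on opposite sides of the C1-C9 double bond. The path from the ring to the chain runs through one saddle point.

Each number in a solvent rests on single points at the gas-phase geometries, in electronic energy at B3LYP-D3(BJ)/def2-SVP, and is set against the gas phase; the barrier is counted from the minimum at the reactant end of the path; up to 0.5 kcal/mol counts as about the same. In the calculation, the ring opening has a barrier of 31.1 kcal/mol in the gas phase. Acetonitrile raises the barrier by 0.9 kcal/mol in the conductor-like model and raises it by 1.3 kcal/mol in SMD. Toluene raises the barrier by 0.5 kcal/mol in the conductor-like model and raises it by 1.0 kcal/mol in SMD: the first counts as about the same as in the gas phase. Between the two solvents in the conductor-like model the barrier differs by 0.4 kcal/mol, which counts as about the same. By charge is meant the IAO charge. The labelled atoms are the four ring carbons C1, C3, C7 and C9 as drawn, where C3-C9 breaks, C3-C7 and C1-C9 rise to double bonds, and C7-C1 drops to a single bond. At the transition state the labelled atoms bear 0.24 e more charge, signs aside, than at the reactant end of the path. Take 100 steps computed alike whose labelled atoms bear over 0.10 e more charge, signs aside, at the transition state: acetonitrile in the conductor-like model lowers the barrier in 64 of them, leaves it about the same in 20 and raises it in 16; this step is among the 16 with the higher barrier; in SMD acetonitrile raises this step's barrier.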